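`C[C:5](=[CH2:8])[C:3](F)=[CH2:7].FC(F)[CH:4]=[O:9]`

I begin with what stays the same. Both reactions use the same diene, `C[C:5](=[CH2:8])[C:3](F)=[CH2:7]`, with fluorine on C3 and a methyl group on C5. Both partners bring a carbon-oxygen double bond, C4 to O9. The difluoromethyl member runs as `C[C:5](=[CH2:8])[C:3](F)=[CH2:7].FC(F)[CH:4]=[O:9]>>C[C:5]1=[C:3](F)[CH2:7][O:9][C@@H:4](C(F)F)[CH2:8]1`. The dimethoxymethyl member runs as `C[C:5](=[CH2:8])[C:3](F)=[CH2:7].COC(OC)[CH:4]=[O:9]>>COC(OC)[C@H:4]1[CH2:8][C:5](C)=[C:3](F)[CH2:7][O:9]1`. I read the bonds off the drawing. Two bonds form in each reaction, C8-C4 and C7-O9. C4-O9, C3-C7 and C5-C8 each drop to a single bond. C5-C3 rises to a double bond. A ring of six atoms closes.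

Now the one change. It is the group on C4, difluoromethyl in one member and dimethoxymethyl in the other. C4 is an atom that forms a new bond, so the change stands directly on a reacting atom. That is settled. What does the change do to the barrier? What does it do to C8-C4, and to C7-O9? Where does each step end?

I need a convention for the energies. Unless the sentence names something else, read every energy as electronic energy at ωB97M-V/def2-TZVP on geometries from B3LYP-D3(BJ)/def2-SVP in the gas phase and every barrier as measured from the separated molecules. The members are compared by their exo transition states, and the endo ones are left out. In the calculation, from the difluoromethyl member to the dimethoxymethyl member the barrier in electronic energy above the separated molecules at ωB97M-V/def2-TZVP//B3LYP-D3(BJ)/def2-SVP in the gas phase goes up by 2.7 kcal/mol, from 21.2 kcal/mol to 23.9 kcal/mol.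

Now I look at the transition states. By bond order is meant the Wiberg bond order in the IAO basis, by charge the IAO charge, at B3LYP-D3(BJ)/def2-SVP. The group stands on C4. The bond to ask about next is C8-C4. The optimised structures show a C8-C4 distance of 2.00 Å at the transition state of the difluoromethyl member and a C8-C4 distance of 2.03 Å at the transition state of the dimethoxymethyl member. Then I turn to C7-O9. As computed, C7-O9 at the transition state of the difluoromethyl member, 2.12 Å, is longer than that bond at the transition state of the dimethoxymethyl member, 2.05 Å. Which new bond has come further in the difluoromethyl member? At the transition state of the difluoromethyl member, C7-O9 is less advanced than C8-C4. Where do the saddle points sit on the path? The transition state is central in both members. What about the charges on the reacting atoms? The two members are about the same in the charge on C8, the charge on C7, the charge on C4 and the charge on O9, all at the transition state.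

I move on to where each step ends, at the ring. The reaction energy in electronic energy between the separate, relaxed molecules of the two sides at ωB97M-V/def2-TZVP//B3LYP-D3(BJ)/def2-SVP in the gas phase for the difluoromethyl member, -32.9 kcal/mol, is lower than that for the dimethoxymethyl member, -30.5 kcal/mol. Back to the two barriers for a moment. The barrier in electronic energy above the separated molecules at B3LYP-D3(BJ)/def2-SVP in the gas phase for the dimethoxymethyl member, 16.7 kcal/mol, is higher than that for the difluoromethyl member, 14.1 kcal/mol.

One question remains. Does the barrier go along with the C7-O9 distance at the transition state?

In this pair the lower barrier in electronic energy above the separated molecules at ωB97M-V/def2-TZVP//B3LYP-D3(BJ)/def2-SVP in the gas phase goes with the longer C7-O9 distance at the transition state.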